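In `C[C:8]#[CH:2].c1coc(O[BH:6]Oc2ccco2)c1>>C/[CH:8]=[CH:2]/[B:6](Oc1ccco1)Oc1ccco1`, the bonds that have to form are C2-B6 and C8-H6, and the one that has to break is B6-H6. As drawn, from left to right, this step is a hydroboration of an alkyne by a free monomeric borane, boron and hydrogen adding to one side over four centres.

Two molecules stand on the left. The alkyne, `C[C:8]#[CH:2]`, is propyne, a chain of three carbons. Its triple bond joins the terminal carbon C2, which carries one hydrogen, to the internal carbon C8, which carries the methyl group. The borane, `c1coc(O[BH:6]Oc2ccco2)c1`, has three neighbours around boron B6: the hydrogen H6 and two oxygen atoms, each joined by a single bond. Each of these oxygen atoms leads on to a furan ring, a five-membered ring of four carbons and one ring oxygen, and the link runs through the ring carbon next to that ring oxygen.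

One molecule stands on the right, `C/[CH:8]=[CH:2]/[B:6](Oc1ccco1)Oc1ccco1`, an alkenyl borane that holds every atom of the two on the left. H6 passes from B6 to C8, and B6 is bonded to C2 in its place. The triple bond of propyne appears here as the double bond C2-C8. The terminal carbon C2 now carries B6 and its original hydrogen, and the internal carbon C8 carries the former H6 and the methyl group. Around the double bond as drawn, the methyl group and B6 stand trans, and H6 stands cis to B6.

Each reaction energy is taken between the separate, relaxed molecules of the two sides; both levels are run on one set of geometries, from B3LYP-D3(BJ)/def2-SVP; electronic energies in the gas phase are used throughout. This step's reaction energy is -47.6 kcal/mol at B3LYP/def2-SVP and -52.1 kcal/mol at B3LYP-D3(BJ)/def2-SVP; that is a shift of -4.5 kcal/mol. Over 155 counted steps of this class, the same change of level shifts the reaction energy by -5.3 kcal/mol in the median, by -7.7 kcal/mol to -4.1 kcal/mol in eight of ten; this step is among those counted and lies inside that span. As to a further step of the class, the estimate of the reaction energy at B3LYP-D3(BJ)/def2-SVP is the value at B3LYP/def2-SVP less 5.3 kcal/mol, with a margin of 2.4 kcal/mol, that span's farthest reach from its median; that margin is on the change of level alone. Applied to this step, the rule turns -47.6 kcal/mol into -52.9 kcal/mol (less 5.3 kcal/mol); the value computed at B3LYP-D3(BJ)/def2-SVP is -52.1 kcal/mol, a gap of 0.8 kcal/mol, inside the margin; taken over unchanged, the value at B3LYP/def2-SVP would lie 4.5 kcal/mol from the one at B3LYP-D3(BJ)/def2-SVP.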